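All four paths start from the same two molecules, the diene `C1CC1/[CH:5]=[CH:9]/[CH:8]=[CH2:3]` and the alkene `O=C[C:1](Br)=[CH2:2]`, and all four are the same kind of step: a ring closes between the two ends of the diene and the two carbons of the alkene. The diene has C3, a methylene end, and C5, which bears the cyclopropyl ring; its inner atoms are C8 and C9. The alkene offers C2, its methylene end, and C1, which bears the bromine and the formyl group. In every case C8-C9 rises to a double bond, and each of C3-C8, C9-C5 and C1-C2 drops to a single bond. The drawn six-membered ring carries one double bond, between C8 and C9, with the cyclopropyl ring on C5 and the bromine and the formyl group on C1.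

The fork lies in how the ends pair up. In the ortho paths, C3-C2 and C5-C1 are the new bonds, and C1 and C5 are then neighbours in the ring. In the meta paths, C3-C1 and C5-C2 are the new bonds, and C2 then stands between C1 and C5. Each pairing goes under two names, endo and exo, and each name has its own drawn product: endo ortho gives `O=C[C@@]1(Br)CCC=C[C@H]1C1CC1`, exo meta gives `O=C[C@]1(Br)CC=C[C@@H](C2CC2)C1`, endo meta gives `O=C[C@@]1(Br)CC=C[C@@H](C2CC2)C1` and exo ortho gives `O=C[C@@]1(Br)CCC=C[C@@H]1C1CC1`. In all four transition states the reacting atoms form a ring of six atoms, and the formyl group is s-cis to the reacting C1-C2 double bond. By bond order is meant the Wiberg bond order in the IAO basis, by charge the IAO charge, at B3LYP-D3(BJ)/def2-SVP. How far has each new bond come at each transition state? How high is each barrier, and how far apart do the four lie?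

The distances of the new bonds open the comparison. The optimised structure has C3-C2 at 1.98 Å and C5-C1 at 2.90 Å at the transition state of the endo ortho path. Across the fork, the computed geometry shows C3-C1 at 2.47 Å and C5-C2 at 2.06 Å at the transition state of the exo meta path. Next to it stands C3-C1 at 2.49 Å and C5-C2 at 2.06 Å at the transition state of the endo meta path. The fourth structure has C3-C2 at 1.98 Å and C5-C1 at 2.89 Å at the transition state of the exo ortho path.

Now the energies. Unless something else is named, an energy here is an electronic energy at ωB97M-V/def2-TZVP on geometries from B3LYP-D3(BJ)/def2-SVP in the gas phase, and a barrier is counted from the separated molecules. In rising order of the barrier in electronic energy above the separated molecules at ωB97M-V/def2-TZVP//B3LYP-D3(BJ)/def2-SVP in the gas phase: the endo ortho path, 13.3 kcal/mol, and the exo ortho path, 14.3 kcal/mol, about the same; the endo meta path, 15.5 kcal/mol, and the exo meta path, 16.5 kcal/mol, about the same. The barrier in electronic energy above the separated molecules at ωB97M-V/def2-TZVP//B3LYP-D3(BJ)/def2-SVP in the gas phase of the exo ortho path and that of the endo ortho path lie 0.9 kcal/mol apart, which counts as about the same. The endo ortho path and the exo ortho path lie too close to name a winner. Across the fork, the barrier in electronic energy above the separated molecules at ωB97M-V/def2-TZVP//B3LYP-D3(BJ)/def2-SVP in the gas phase of the endo meta path lies 2.2 kcal/mol above that of the endo ortho path. In the same comparison, the barrier in electronic energy above the separated molecules at ωB97M-V/def2-TZVP//B3LYP-D3(BJ)/def2-SVP in the gas phase of the exo meta path lies 3.2 kcal/mol above that of the endo ortho path. The series as a whole spans a range of 3.2 kcal/mol between the lowest and the highest value of the barrier in electronic energy above the separated molecules at ωB97M-V/def2-TZVP//B3LYP-D3(BJ)/def2-SVP in the gas phase in the series.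

The four products remain to be set against the starting pair. The calculation has a reaction energy on the endo ortho path of -46.8 kcal/mol in electronic energy between the separate, relaxed molecules of the two sides at ωB97M-V/def2-TZVP//B3LYP-D3(BJ)/def2-SVP in the gas phase. Beside it stands a reaction energy on the exo meta path of -47.2 kcal/mol in electronic energy between the separate, relaxed molecules of the two sides at ωB97M-V/def2-TZVP//B3LYP-D3(BJ)/def2-SVP in the gas phase. Next comes a reaction energy on the endo meta path of -47.4 kcal/mol in electronic energy between the separate, relaxed molecules of the two sides at ωB97M-V/def2-TZVP//B3LYP-D3(BJ)/def2-SVP in the gas phase. The fourth value is a reaction energy on the exo ortho path of -46.3 kcal/mol in electronic energy between the separate, relaxed molecules of the two sides at ωB97M-V/def2-TZVP//B3LYP-D3(BJ)/def2-SVP in the gas phase.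

What sets the transition states apart? As for position along the path, the transition state is early in all four paths. The new bonds are the next question: which of each pair has come further? On the ortho side, at the transition state of the endo ortho path, C5-C1 is less advanced than C3-C2, and at the transition state of the exo ortho path, C5-C1 is less advanced than C3-C2. Among the meta structures, at the transition state of the exo meta path, C5-C2 is further along than C3-C1, and at the transition state of the endo meta path, C3-C1 is less advanced than C5-C2. What charges do the two alkene carbons carry at these saddle points? One side of the fork has C2 with a charge of -0.22 e at the transition state of the endo ortho path and C1 with a charge of -0.15 e. The other side has C1 with a charge of -0.12 e at the transition state of the endo meta path and C2 with a charge of -0.25 e.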